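Start with the drawing. The nitrone `C/[N+:1]([O-:9])=[CH:2]/c1ccc(Cl)cc1` has a methyl group and O9 on N1, and C2 carries one hydrogen and a para-chlorophenyl ring. In the alkyne `C1CC1[C:8]#[CH:5]`, the end carbon C5 bears a hydrogen and C8 bears the cyclopropyl group. The nitrone has to bridge the alkyne with C2 at one end and O9 at the other, so a ring of five atoms closes, with N1 and O9 side by side in it.

The alkyne has two different ends, and that gives the fork. One way is `C/[N+:1]([O-:9])=[CH:2]/c1ccc(Cl)cc1.C1CC1[C:8]#[CH:5]>>C[N:1]1[O:9][C:8](C2CC2)=[CH:5][C@H:2]1c1ccc(Cl)cc1`: the new bonds are C2-C5 and O9-C8, and the product `CN1OC(C2CC2)=C[C@H]1c1ccc(Cl)cc1` has the cyclopropyl group on the ring carbon bonded to oxygen. This is the substituted carbon at oxygen path. The other way is `C/[N+:1]([O-:9])=[CH:2]/c1ccc(Cl)cc1.C1CC1[C:8]#[CH:5]>>C[N:1]1[O:9][CH:5]=[C:8](C2CC2)[C@H:2]1c1ccc(Cl)cc1`: the new bonds are C2-C8 and O9-C5, and the product `C[N:1]1[O:9][CH:5]=[C:8](C2CC2)[C@H:2]1c1ccc(Cl)cc1` has the cyclopropyl group on the ring carbon bonded to C2. This is the substituted carbon at carbon path. On both paths C2-N1 drops to a single bond, and the triple bond between C5 and C8 ends as a double bond.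

From the structures alone, the forecaster reasoned that the cyclopropyl group would act as a donor through its bent bonds. It reasoned that the nitrone would accept best at C2 and that the alkyne would donate best from C5. That pairing should make C2-C5 and put O9 on C8. The forecaster argued that the carbon-carbon bond would run ahead of the carbon-oxygen bond and that positive character would then gather on C8 beside the cyclopropyl group. The forecaster expected that the substituted carbon at oxygen path would have the lower barrier. The forecaster judged that the cyclopropyl group would be only a weak donor and that the gap between the barriers would stay moderate.

The setting, unless another is named: electronic energy, ωB97M-V/def2-TZVP//B3LYP-D3(BJ)/def2-SVP, the gas phase, with a barrier measured from the separated molecules. The blind forecast that the substituted carbon at oxygen path would have the lower barrier holds: the barrier in electronic energy above the separated molecules at ωB97M-V/def2-TZVP//B3LYP-D3(BJ)/def2-SVP in the gas phase on the substituted carbon at oxygen path, 15.1 kcal/mol, is lower than that on the substituted carbon at carbon path, 16.5 kcal/mol. As to the size of the gap, the blind forecast of 2.5 kcal/mol for the gap by which the substituted carbon at oxygen path would lie below the other, both barriers taken in electronic energy above the separated molecules at ωB97M-V/def2-TZVP//B3LYP-D3(BJ)/def2-SVP in the gas phase, came out 1.1 kcal/mol too large, which counts as a hit.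

Now to the two transition states. The bond orders are of Wiberg's kind, in the IAO basis and the charges are IAO charges, at B3LYP-D3(BJ)/def2-SVP. The transition state is early in both paths. C2-C5 stands at 36% of its change in bond order at the transition state of the substituted carbon at oxygen path, and O9-C8 stands at 29% of its change in bond order. Turning to the other pair of new bonds, C2-C8 stands at 33% of its change in bond order at the transition state of the substituted carbon at carbon path, and O9-C5 stands at 34% of its change in bond order. At the transition state of the substituted carbon at carbon path, O9-C5 and C2-C8 are about equally far along.

With both transition states in view, the barrier in electronic energy above the separated molecules at ωB97M-V/def2-TZVP//B3LYP-D3(BJ)/def2-SVP in the gas phase of the substituted carbon at oxygen path lies 1.4 kcal/mol below that of the substituted carbon at carbon path. The substituted carbon at oxygen path is favoured over the substituted carbon at carbon path, of the paths computed.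

Next come the charges on the atoms that take part in the new bonds. For the nitrone carbon, the charge on C2 at the transition state of the substituted carbon at carbon path, -0.04 e, and that at the transition state of the substituted carbon at oxygen path, -0.03 e, are about the same. For the nitrone oxygen, the charge on O9 at the transition state of the substituted carbon at oxygen path, -0.44 e, is more negative than that at the transition state of the substituted carbon at carbon path, -0.41 e. The alkyne carbons carry -0.28 e on C5 at the transition state of the substituted carbon at oxygen path and 0.03 e on C8. The same two carbons carry -0.16 e on C5 at the transition state of the substituted carbon at carbon path and -0.09 e on C8.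

As for the two products, the reaction energy in electronic energy between the separate, relaxed molecules of the two sides at ωB97M-V/def2-TZVP//B3LYP-D3(BJ)/def2-SVP in the gas phase on the substituted carbon at oxygen path, -47.0 kcal/mol, is lower than that on the substituted carbon at carbon path, -45.6 kcal/mol. The method behind the geometries has its own numbers, starting with a barrier on the substituted carbon at oxygen path of 11.2 kcal/mol in electronic energy above the separated molecules at B3LYP-D3(BJ)/def2-SVP in the gas phase. Beside it stands a barrier on the substituted carbon at carbon path of 12.2 kcal/mol in electronic energy above the separated molecules at B3LYP-D3(BJ)/def2-SVP in the gas phase.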